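Notes on one step, groups first: in `COC(=O)[C:8]#[N+:6][N-:2]C.C[N:4]=[CH2:5]>>COC(=O)[C:8]1=[N:6][N:2](C)[CH2:5][N:4]1C`, C8 carries the ester group, N2 and N4 each carry a methyl group, C5 is a methylene end, and N6 carries no group at all. The step drawn here, read from left to right, is a 1,3-dipolar cycloaddition of a nitrile imine to an imine. Partner A is `C[N-:2][N+:6]#[C:8]C(=O)OC`, which bears N2, N6 and C8, and partner B is `[CH2:5]=[N:4]C`, which bears N4 and C5.

As drawn, C8 is triply bonded to N6, N6 bears the formal plus charge and N2 the formal minus charge. Two bonds form, C8-N4 and N2-C5, and they close a five-membered ring of C8, N6, N2, C5 and N4. N4-C5 drops to a single bond, and C8-N6 is drawn double in the product.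

So how long are the two new bonds at the saddle point? The optimised structure has C8-N4 at 2.11 Å and N2-C5 at 3.15 Å at the transition state. For scale, the finished ring has a C8-N4 distance of 1.41 Å at the product end of the path and an N2-C5 distance of 1.46 Å.

A note for the rest of these notes: the bond orders are of Wiberg's kind, in the IAO basis and the charges are IAO charges, at B3LYP-D3(BJ)/def2-SVP. Which of the two new bonds has come further? At the transition state, C8-N4 is further along than N2-C5. In numbers, C8-N4 has covered 24% of the way to its product bond order at the transition state, and N2-C5 has covered 2% of the way to its product bond order. Where on the path does that put the structure? The two forming bonds have made 13% of their change in bond order on average, and the saddle point is early. The bonds already drawn in the partners show a bond order of 1.95 for C8-N6 at the transition state, a bond order of 1.93 for N4-C5 and a bond order of 1.52 for N2-N6.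

Which partner gives electrons? Partner B has given up 0.20 e of charge at the transition state, and partner A has taken up 0.20 e of charge at the transition state. On the attacking nitrogen, the calculation has N4 with a charge of -0.25 e at the reactant end of the path and N4 with a charge of -0.15 e at the transition state. And the orbitals? The gap from the HOMO of partner A to the LUMO of partner B at B3LYP-D3(BJ)/def2-SVP, 6.3 eV, is larger than the gap from the HOMO of partner B to the LUMO of partner A at B3LYP-D3(BJ)/def2-SVP, 5.6 eV.

What does it cost to bend each partner into shape? Energies start here: what follows is electronic energy at ωB97M-V/def2-TZVP on geometries from B3LYP-D3(BJ)/def2-SVP in the gas phase wherever nothing else is named, with each barrier counted from the complex of the two partners. The electronic distortion energy of partner A at B3LYP-D3(BJ)/def2-SVP in the gas phase, 8.4 kcal/mol, is larger than that of partner B, 0.4 kcal/mol. Against that cost stands an electronic interaction energy of -10.4 kcal/mol between the two distorted partners at the transition state at B3LYP-D3(BJ)/def2-SVP in the gas phase.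

How high is the climb? The calculation gives a 10.2 kcal/mol barrier in electronic energy above the complex of the two partners at ωB97M-V/def2-TZVP//B3LYP-D3(BJ)/def2-SVP in the gas phase. Where does the step end? Next comes a reaction energy of -56.9 kcal/mol in electronic energy between the minima at the two ends of the path at ωB97M-V/def2-TZVP//B3LYP-D3(BJ)/def2-SVP in the gas phase.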